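Which bonds change when this cyclic ketone gives up its carbonyl group, and what stands on each side of the step?

Look at the groups on and next to the reacting atoms in the drawing: `COC(=O)[C:2]1=[C:8](c2ccco2)[CH2:1][C:7](=[O:6])[CH2:9]1>>COC(=O)[C:2]([C:8](c1ccco1)=[CH2:1])=[CH2:9].[C-:7]#[O+:6]`.

As drawn, from left to right, this step is a cheletropic loss of carbon monoxide from a cyclic ketone to a diene.

The reactant `COC(=O)[C:2]1=[C:8](c2ccco2)[CH2:1][C:7](=[O:6])[CH2:9]1` is a five-membered ring of C2, C8, C1, C7 and C9. C7 is the carbonyl carbon, double-bonded to O6, and its two ring neighbours are the methylene carbons C1 and C9. C1 is bonded to C8, C9 is bonded to C2, and the ring's carbon-carbon double bond joins C2 and C8. C8 carries a furan ring, attached through the carbon next to the furan oxygen. C2 carries a methyl ester group, attached through the ester's carbonyl carbon.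

On the product side stand two separate molecules. One is the diene `[CH2:9]=[C:2]([C:8](=[CH2:1])c1ccco1)C(=O)OC`, an open chain that runs C1, C8, C2, C9. The other is carbon monoxide, `[C-:7]#[O+:6]`, made of C7 and O6 and drawn with a triple bond, a negative formal charge on C7 and a positive one on O6.

Two bonds break: C1-C7 and C9-C7. No pair of atoms on the product side is bonded that was unbonded in the ring. C1-C8 rises to a double bond. C2-C9 rises to a double bond. C8-C2 drops to a single bond.

Both levels are run on one set of geometries, from B3LYP-D3(BJ)/def2-SVP; all energies are electronic energies in the gas phase; by reaction energy is meant the difference between the separate, relaxed molecules of the two sides. This step's reaction energy reads 37.7 kcal/mol at B3LYP-D3(BJ)/def2-SVP and 30.6 kcal/mol at B3LYP-D3(BJ)/def2-TZVP: a shift of -7.1 kcal/mol. Within the class, over 454 counted steps, the shift has a median of -6.3 kcal/mol, eight of ten from -6.9 kcal/mol to -5.6 kcal/mol; this step is among those counted and lies under that span. For a further step in this class, take 6.3 kcal/mol off the value at B3LYP-D3(BJ)/def2-SVP, and the result estimates its reaction energy at B3LYP-D3(BJ)/def2-TZVP; the margin is 0.7 kcal/mol, that span's farthest reach from its median; the margin tells how well the one level can stand in for the other in this class, not how accurate either is. For this step the rule yields 37.7 kcal/mol less 6.3 kcal/mol, that is 31.4 kcal/mol, where B3LYP-D3(BJ)/def2-TZVP gives 30.6 kcal/mol; the difference, 0.8 kcal/mol, is outside the margin.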